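`c1ccc(/[CH:3]=[CH:1]/[CH2:2][SiH3:7])cc1>>c1ccc([C@H:3]([SiH3:7])[CH:1]=[CH2:2])cc1`

`CO/[CH:3]=[CH:1]/[CH2:2][SiH3:7]>>CO[C@H:3]([CH:1]=[CH2:2])[SiH3:7]`

As drawn, from left to right, either reaction is a 1,3-silyl shift of an allylsilane.

The single change between the two structures is the group on C3: a phenyl ring in the phenyl member, and a methoxy group, bound through its oxygen, in the methoxy member. Each reactant is built on a chain of three carbons. C2 is a methylene carbon that carries the silyl group through Si7, C1 is a carbon with one hydrogen, and C3 is joined to C1 by the double bond and bears one hydrogen besides the varied group. In both members Si7-C3 forms and Si7-C2 breaks. The silyl group thereby ends up on the opposite end of the chain. C1-C3 drops to a single bond, and C2-C1 rises to a double bond. The varied group stands directly on C3, an atom that gains a bond, and its own bonds are the same on both sides of the arrow. In each product C1 and C2 make up a terminal vinyl group, and C3 carries four different substituents: hydrogen, the silyl group, the vinyl group and the varied group.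

The barriers are told in electronic energy, in the gas phase; the zero of both barriers is the reactant at its lowest located minimum; each structure is the one optimised at B3LYP-D3(BJ)/def2-SVP, whatever the level of its energy; two barriers that lie 1.0 kcal/mol or less apart count as too close to call. At M06-2X/def2-TZVP one finds a barrier of 45.3 kcal/mol for the phenyl member and of 54.1 kcal/mol for the methoxy member; the phenyl member's is the lower by 8.8 kcal/mol. At ωB97M-V/def2-TZVP the barrier is 47.3 kcal/mol for the phenyl member and 55.5 kcal/mol for the methoxy member; the gap is 8.2 kcal/mol, and the lower barrier is the phenyl member's. With the change of level the phenyl member's barrier moves by +2.0 kcal/mol and the methoxy member's by +1.4 kcal/mol; taken as the methoxy member's barrier less the phenyl member's, the gap is +8.8 kcal/mol at M06-2X/def2-TZVP and +8.2 kcal/mol at ωB97M-V/def2-TZVP, a move of 0.6 kcal/mol. With 245 pairs of 186 reactions of this class counted, a gap moves by 0.2 kcal/mol in the median where a barrier moves by 1.4 kcal/mol (sizes alone), and by 0.6 kcal/mol or less in eight pairs of ten; counted over the 153 pairs whose gap is called at M06-2X/def2-TZVP: the same order at ωB97M-V/def2-TZVP in 140, the other order in none, too close to call in 13; the count holds this pair too. For a further pair of this class, the gap at M06-2X/def2-TZVP stands for the gap at ωB97M-V/def2-TZVP, give or take 0.6 kcal/mol in eight cases of ten; a single barrier is another matter: its median move, 1.4 kcal/mol, is at least twice the gap's, 0.2 kcal/mol; these numbers leave aside how near either level comes to the truth. This pair's own move of the gap, 0.6 kcal/mol, lies within the 0.6 kcal/mol of eight in ten; and the order stands: the lower barrier is the phenyl member's at M06-2X/def2-TZVP and at ωB97M-V/def2-TZVP.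

How often such an estimate holds was counted on some computed cases of the class; for further cases it may hold less often.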